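The bromoalkene bridge, the phenyl group and the spiro epoxide of the bicyclic ketone persist on both sides of this step, as do the carbon monoxide and the phosphino arms on ruthenium. The step reads `BrC1=C[C@H]2[C@@H](c3ccccc3)C[C@@H]1[C@]1(CO1)[C:4]2=[O:1].[RuH2:3]<-1<-2(<-[P](CC[NH:6]2CC[P]1(C)C)(C)C)<-[C-]#[O+]>>BrC1=C[C@H]2[C@@H](c3ccccc3)C[C@@H]1[C@]1(CO1)[C@@H:4]2[O-:1].[RuH+:3]<-1<-2(<-[C-]#[O+])<-[NH:6](CC[P]2(C)C)CC[P]1(C)C`. The step is a hydride transfer from ruthenium to a carbonyl carbon, which gives an ion pair. The two drawn molecules make up a single complex at the start. In the starting complex Ru3 holds carbon monoxide and an amine pincer with two dimethylphosphino arms. Besides H3, a second hydride sits on Ru3, and N6 of the pincer carries H6. An arrow in the drawing is a bond whose two electrons come from the ligand. The origin of both geometries and energies is the neural network potential OrbMol v2. As the drawing has it, C4-H3 forms while Ru3-H3 breaks.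

The forecaster was given the drawing, the kind of step, the method and a note on the starting form, and no number. The forecaster judged Ru3-H3 long, weak and very hydridic, pushed by the other hydride opposite it, with the electron-rich phosphino arms more than offsetting the pull of carbon monoxide. It reasoned that the strained ketone and the inductive pull of the epoxide made C4 a good acceptor, with one face of the bridged frame left open. It gave the bulk around C4 little weight, though it allowed some approach strain from the phenyl and bromoalkene bridges. It regarded N6-H6 as the key feature, expecting this bond to hold O1 from the start and to tighten as charge built there, which kept the gas-phase charge separation affordable. It judged that the open site on the cationic metal fragment was only partly repaid, and it expected a low barrier and a mildly uphill step. It reasoned further that the saddle point lay near the end in energy and came somewhat late, with C4-H3 still fairly long and Ru3-H3 only modestly stretched.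

No bond lengths are given for the start and the end, as too few were checked. C4-H3 is 1.78 Å at the saddle point, and the guess for C4-H3 in the transition state, 1.60 Å, was 0.18 Å too short. At the transition state Ru3-H3 measures 1.73 Å, and for Ru3-H3 at the transition state the forecast was 1.82 Å, 0.09 Å too long. O1···H6 is 2.10 Å at the saddle, and the angle N6-H6-O1 is 150° at the saddle. N6-H6 is 1.02 Å at the saddle, and at the saddle point the angle Ru3-H3-C4 comes to 142°. At the saddle point O1-C4 is 1.23 Å, and at the transition state Ru3-N6 comes to 2.19 Å.

OrbMol v2 aims to copy ωB97M-V/def2-TZVPD, and a small network taught at this level on similar steps corrected the electronic energies. Zero-point energy is not part of the electronic energies, while a hydrogen moves in this step. Energies are gas-phase electronic energy, measured from the starting minimum. The reactant form faces a climb of 2.3 kcal/mol to the saddle point. The barrier is counted from one conformer and arrangement of the partners, and a lower one may exist. The forecast of 9.0 kcal/mol for the barrier proved 6.7 kcal/mol too high. The end lies 7.1 kcal/mol below the start, and the guess for end minus start, 4.0 kcal/mol, proved 11.1 kcal/mol too high.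

In the product form O1 carries the negative charge and ruthenium the positive one, with the second hydride, carbon monoxide and the pincer all in place. The step ends at an ion pair, in which O1 is held by H6 on N6. At the end H3 still bridges to Ru3, though no bond is drawn. This ion pair faces an activation barrier of 9.4 kcal/mol for the way back. In one direction, forward or back, the barrier is near the method's error.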